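I start from the drawing: `C=C[C:5](C(=O)OC)=[N+:2]=[N-:6].c1coc([C:8]#[CH:9])n1>>C=C[C@@:5]1(C(=O)OC)[N:2]=[N:6][CH:9]=[C:8]1c1ncco1`.

The forecaster thought of the diazo carbon C5 as the nucleophilic end of the dipole. I stop and fix what that thought is about.

The step drawn here, read from left to right, is a 1,3-dipolar cycloaddition of a diazo compound to an alkyne.

Partner A is `C=C[C:5](=[N+:2]=[N-:6])C(=O)OC`, which bears N2, C5 and N6, and partner B is `[CH:9]#[C:8]c1ncco1`, which bears C8 and C9.

I read the structures next. N2 stands between C5 and N6. C5 carries the vinyl group and the ester group, and it keeps both in the product. C8 carries the oxazole ring, and C9 carries a hydrogen. C5-C8 forms and N6-C9 forms. The product ring has five atoms: C5, N2, N6, C9 and C8. C5-N2 drops to a single bond. The triple bond C8-C9 ends as a double bond. That much I can commit to from the drawing alone.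

Now I go back to the forecaster's line of thought, one step at a time. The forecaster reasoned that the vinyl and ester groups would delocalize charge at C5. It concluded that this would leave a stabilized dipole of moderate reactivity. The forecaster thought the oxazole ring would be a mild acceptor through its imine-type nitrogen. That ring should polarize the alkyne, and the forecaster mistakenly thought this should leave C8 as the better partner for C5, though an acceptor on C8 makes C9 the electrophilic end. The forecaster concluded that C5-C8 would be the shorter of the two contacts at the transition state, and that N6-C9 would be the longer one.

Then the height of the climb. The forecaster reasoned that the groups on C5 beside the oxazole ring on C8 would raise the barrier. It thought that alkynes would be less eager dipolarophiles than alkenes. The stabilized dipole and the modestly activated alkyne should then set the barrier, the forecaster concluded. The forecaster expected a central transition state, since it reasoned that the step would be moderately exothermic.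

That is the whole forecast, and I put it aside. I open the calculation at the saddle point. The structure there has a single imaginary frequency of 447i cm-1. Along the path the bonds change in one stage.

I measure the carbon-carbon contact now. The optimised structure has C5-C8 measuring 2.36 Å at the transition state. The forecast of 2.28 Å for C5-C8 came out 0.08 Å too short, which counts as a hit.

I turn to the other contact and find N6-C9 measuring 2.03 Å; the forecast of 2.50 Å for N6-C9 came out 0.47 Å too long.

Next I want to know how the mode moves these atoms. C5-C8 makes up 44% of the stretching of the two forming bonds in the imaginary mode, and N6-C9 makes up 56% of the stretching of the two forming bonds in the imaginary mode.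

Lengths alone do not tell me how far the bonding has come, so I need one more measure. The bond orders are of Wiberg's kind, in the IAO basis and the charges are IAO charges, at B3LYP-D3(BJ)/def2-SVP. The forming bonds carry a bond order of 0.24 for C5-C8 at the transition state and a bond order of 0.41 for N6-C9. The existing bonds carry a bond order of 1.22 for C5-N2, a bond order of 2.41 for C8-C9 and a bond order of 2.24 for N2-N6. I set these against the product. C5-C8 has covered 24% of the way to its product bond order at the transition state, and N6-C9 has covered 36% of the way to its product bond order. On average the two forming bonds stand at 30% of their change in bond order. The place on the path: the blind forecast that the transition state would be central does not hold: this is an early transition state.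

What about the orbitals of the two partners? The gap from the HOMO of partner A to the LUMO of partner B at B3LYP-D3(BJ)/def2-SVP, 4.8 eV, and the gap from the HOMO of partner B to the LUMO of partner A at B3LYP-D3(BJ)/def2-SVP, 4.7 eV, are about the same. Does charge move between the partners? Partner A has given up 0.07 e of charge at the transition state, and partner B has taken up 0.07 e of charge at the transition state.

Now the energies. Energies are given in electronic energy at ωB97M-V/def2-TZVP//B3LYP-D3(BJ)/def2-SVP in the gas phase and a barrier is counted from the complex of the two partners, unless something else is named. The whole step brings a reaction energy that comes to -39.6 kcal/mol in electronic energy between the minima at the two ends of the path at ωB97M-V/def2-TZVP//B3LYP-D3(BJ)/def2-SVP in the gas phase.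

What does it cost to bend the partners into shape? The electronic distortion energy of partner A at B3LYP-D3(BJ)/def2-SVP in the gas phase, 21.9 kcal/mol, is larger than that of partner B, 11.7 kcal/mol. Against that stands an electronic interaction energy of -20.5 kcal/mol between the two distorted partners at the transition state at B3LYP-D3(BJ)/def2-SVP in the gas phase. The 21.9 kcal/mol of electronic energy to distort partner A, the 11.7 kcal/mol of electronic energy to distort partner B and the electronic interaction energy of -20.5 kcal/mol between them add up to the barrier of 13.1 kcal/mol in electronic energy above the separated molecules at B3LYP-D3(BJ)/def2-SVP in the gas phase.

One number remains. Counted from the complex, the climb comes out as a 25.2 kcal/mol barrier in electronic energy above the complex of the two partners at ωB97M-V/def2-TZVP//B3LYP-D3(BJ)/def2-SVP in the gas phase. The blind forecast of 18.0 kcal/mol for the barrier in electronic energy above the complex of the two partners at ωB97M-V/def2-TZVP//B3LYP-D3(BJ)/def2-SVP in the gas phase came out 7.2 kcal/mol too low.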